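How far does the barrier of this step shift between two kinds of calculation, and what should I allow for on a next step of its kind?

Let us begin with the groups on the reacting atoms, as drawn in `FC(F)(F)[C:9]([O:7][C@H:2](C1CC1)[CH:3]=[CH2:6])=[NH:1]>>FC(F)(F)[C:9](=[O:7])[NH:1][CH2:6]/[CH:3]=[CH:2]/C1CC1`. The step drawn here, read from left to right, is a [3,3]-sigmatropic rearrangement of an allylic imidate to an amide (the Overman type).

The reactant is an allylic imidate. Its imidate carbon, C9, carries the trifluoromethyl group, a double bond to N1 and a single bond to O7. N1 bears one hydrogen. O7 links C9 to C2, the one stereocentre of the molecule. C2 carries one hydrogen, a cyclopropyl group and a vinyl group, whose inner carbon is C3 and whose methylene end is C6. The three-membered ring stands on C2 on both sides of the arrow, and the trifluoromethyl group stays on C9.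

Now the changes. N1 and C6 lie at the two ends of the chain N1, C9, O7, C2, C3, C6. The N1-C6 bond forms between them, and the O7-C2 bond breaks. C9-O7 rises to a double bond, and N1-C9 drops to a single bond. C2-C3 rises to a double bond, and C3-C6 drops to a single bond. At the saddle point these six reacting atoms form a ring of six atoms, a chair.

What is new in the product is the amide, in which C9 bears O7 as its carbonyl oxygen and N1 bears C6 and its hydrogen. New too is the alkene between C2 and C3, drawn trans, and C2 is a stereocentre no longer.

Electronic energies in the gas phase, barriers from the reactant at its lowest located minimum; both levels on geometries from B3LYP-D3(BJ)/def2-SVP. This step's barrier reads 28.4 kcal/mol at B3LYP-D3(BJ)/def2-SVP and 33.2 kcal/mol at ωB97M-V/def2-TZVP, a move by +4.8 kcal/mol. In its class, 85 steps computed alike, the same change comes to +5.4 kcal/mol in the median and to between +4.3 kcal/mol and +6.4 kcal/mol in eight of ten: this step lies inside that span. In eight of ten or more of these steps the class's median, added to the barrier at B3LYP-D3(BJ)/def2-SVP, gave the barrier at ωB97M-V/def2-TZVP to within 1.1 kcal/mol: on a next step of the class computed alike allow for that much. For this step too the sum came within the allowance: 33.8 kcal/mol, 0.6 kcal/mol from its barrier at ωB97M-V/def2-TZVP.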